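What is the barrier of the step `Cl[C:3]1=[CH:9]C[CH:5]=[CH:4]1.CCC/[CH:7]=[N:6]/C>>CCC[C@@H:7]1[C@H:9]2C[C@H:5]([CH:4]=[C:3]2Cl)[N:6]1C`, and by how much does the number differ from one level of theory to another?

Two bonds form, C9-C7 and C5-N6. Among the bonds already present, C9-C3 drops to a single bond, C4-C5 drops to a single bond and C7-N6 drops to a single bond, while C3-C4 rises to a double bond. The step drawn here, read from left to right, is a hetero-Diels-Alder reaction of a diene with a heterodienophile. In the drawn reactants, C3 bears the chlorine and belongs to a five-membered carbon ring, in which a methylene group links C9 and C5; C7 bears the propyl group and N6 the methyl group. In the drawn product, C7, C9, C3, C4, C5 and N6 make up a six-membered ring, the methylene group bridges C9 and C5, and the chlorine is still on C3.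

The saddle point and the minima on both sides were optimised at B3LYP-D3(BJ)/def2-SVP in gas phase. At the saddle point the reacting atoms form a ring of six atoms, and its shape is endo, with the propyl group as the reference group. Every other level in this answer is a single point on those geometries. How high is the barrier at the level of the optimisation? What reaction energy belongs beside it? And what do the single points give for these two quantities?

Unless something else is named, barriers are counted from the separated molecules and given in electronic energy, in the gas phase, at B3LYP-D3(BJ)/def2-SVP. On that convention, the step has a 21.5 kcal/mol barrier in electronic energy above the separated molecules at B3LYP-D3(BJ)/def2-SVP in the gas phase. Between its two sides the calculation places a reaction energy that comes to -15.9 kcal/mol in electronic energy between the separate, relaxed molecules of the two sides at B3LYP-D3(BJ)/def2-SVP in the gas phase.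

The next level retains the functional of the optimisation and exchanges the basis set. There the step has a 21.3 kcal/mol barrier in electronic energy above the separated molecules at B3LYP-D3(BJ)/6-31G(d)//B3LYP-D3(BJ)/def2-SVP in the gas phase. Its two sides are separated by a reaction energy that comes to -14.7 kcal/mol in electronic energy between the separate, relaxed molecules of the two sides at B3LYP-D3(BJ)/6-31G(d)//B3LYP-D3(BJ)/def2-SVP in the gas phase. Going from B3LYP-D3(BJ)/def2-SVP to B3LYP-D3(BJ)/6-31G(d)//B3LYP-D3(BJ)/def2-SVP, in electronic energy in the gas phase, moves the barrier, counted from the separated molecules, by 0.2 kcal/mol: the two values count as about the same.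

Now the basis set of the optimisation stays and the functional is exchanged. This single point yields a 24.9 kcal/mol barrier in electronic energy above the separated molecules at ωB97X-D/def2-SVP//B3LYP-D3(BJ)/def2-SVP in the gas phase. For the two sides it yields a reaction energy that comes to -22.4 kcal/mol in electronic energy between the separate, relaxed molecules of the two sides at ωB97X-D/def2-SVP//B3LYP-D3(BJ)/def2-SVP in the gas phase. Going from B3LYP-D3(BJ)/def2-SVP to ωB97X-D/def2-SVP//B3LYP-D3(BJ)/def2-SVP, in electronic energy in the gas phase, raises the barrier, counted from the separated molecules, by 3.4 kcal/mol.

The remaining level exchanges both the functional and the basis set. The step then has a 26.1 kcal/mol barrier in electronic energy above the separated molecules at ωB97M-V/def2-TZVP//B3LYP-D3(BJ)/def2-SVP in the gas phase. Its two sides are separated by a reaction energy that comes to -17.3 kcal/mol in electronic energy between the separate, relaxed molecules of the two sides at ωB97M-V/def2-TZVP//B3LYP-D3(BJ)/def2-SVP in the gas phase. Going from B3LYP-D3(BJ)/def2-SVP to ωB97M-V/def2-TZVP//B3LYP-D3(BJ)/def2-SVP, in electronic energy in the gas phase, raises the barrier, counted from the separated molecules, by 4.6 kcal/mol.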